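`N#CC[N:1]=[N+:9]=[N-:7].C[C:8](C)=[CH2:2]>>C[C:8]1(C)[N:1](CC#N)[N:9]=[N:7][CH2:2]1`

`N#CC[N:1]=[N+:9]=[N-:7].C[C:8](C#N)=[CH2:2]>>C[C@:8]1(C#N)[N:1](CC#N)[N:9]=[N:7][CH2:2]1`

Taken from left to right as drawn, the one reaction is a 1,3-dipolar cycloaddition of an azide to an alkene and so is the other.

One group separates the two reactions: the methyl member has a methyl group on C8 of the alkene where the cyano member has a cyano group. On the left-hand side of each reaction stand two molecules. One is the azide, a chain of three nitrogens, N1, N9 and N7, with a cyanomethyl group on N1; N9 carries a formal plus charge and N7 a formal minus charge. The other is the alkene, whose methylene end C2 is double-bonded to C8, and C8 carries one methyl group in both members besides the changed group. On the right-hand side of each reaction stands one molecule with a ring of five atoms: N1, N9, N7, C2 and C8. There N1-C8 forms and N7-C2 forms, two new bonds. C8-C2 drops to a single bond, and N1-N9 drops to a single bond. The formal charges on N9 and N7 are gone. The changed group is bonded directly to C8, an atom whose bonds change, on the left-hand side and the right-hand side alike; on the right, C8 is the ring carbon joined to N1 and C2.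

The structures of reactants and products were optimised once, at B3LYP-D3(BJ)/def2-SVP, and both levels use them; one definition serves both members: right-hand side less left-hand side, taken between the separate, relaxed molecules of the two sides; the reaction energies compared are electronic ones, for the gas phase; two reaction energies within 1.0 kcal/mol of each other are too close to call; otherwise the more negative one is named as the lower.

The methyl member has a reaction energy of -29.8 kcal/mol at M06-2X/def2-TZVP, the cyano member one of -24.8 kcal/mol; the difference comes to 5.0 kcal/mol, and the lower value belongs to the methyl member.

For the reaction energy at ωB97M-V/def2-TZVP the calculation returns -32.7 kcal/mol for the methyl member and -28.2 kcal/mol for the cyano member; the difference comes to 4.5 kcal/mol, and the lower value belongs to the methyl member.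

Run the cyano member's reaction forwards and the methyl member's backwards, on paper: the energy of that exchange is the cyano member's reaction energy less the methyl member's.

The step from M06-2X/def2-TZVP to ωB97M-V/def2-TZVP changes the reaction energy of the methyl member by -2.9 kcal/mol and that of the cyano member by -3.4 kcal/mol; with its sign, the difference is +5.0 kcal/mol before and +4.5 kcal/mol after the change, 0.5 kcal/mol apart.

In this class, where 490 pairs of 505 reactions are counted, this change of level shifts a reaction energy by 3.4 kcal/mol and the difference within a pair by 0.2 kcal/mol, median sizes; in eight pairs out of ten the difference changes by at most 0.4 kcal/mol; of 333 pairs with a lower member at M06-2X/def2-TZVP, that member is still the lower at ωB97M-V/def2-TZVP in 317, the other one in none, and the call is too close in 16; this pair was itself counted.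

In the case of one more pair from this class, take the difference at ωB97M-V/def2-TZVP to be its value at M06-2X/def2-TZVP: within 0.4 kcal/mol of that value eight times out of ten; in 317 of the 333 ranked pairs the lower member stays the same; one reaction energy alone shifts by 3.4 kcal/mol in the median, at least double the 0.2 kcal/mol of a difference; what is measured is the change of level, not the error of either level.

Held against that rule, this pair's difference changes by 0.5 kcal/mol, outside the rule's 0.4 kcal/mol; and the methyl member keeps the lower reaction energy from M06-2X/def2-TZVP to ωB97M-V/def2-TZVP.

How often such an estimate holds was counted on some computed cases of the class; for further cases it may hold less often.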